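The bonds that have to be made and broken in `O=C(C(F)F)[N:4]=[S@@:3](c1ccccc1)[CH2:7][CH3:1]>>[CH2:1]=[CH2:7].O=C(C(F)F)[NH:4][S:3]c1ccccc1` are three: H1-N4 forms, while H1-C1 and C7-S3 break. As drawn, from left to right, this step is a syn elimination of a sulfilimine over five centres, the nitrogen taking the beta hydrogen, giving an alkene and a sulfenamide. The reactant `[CH3:1][CH2:7][S@@:3](=[N:4]C(=O)C(F)F)c1ccccc1` is a single molecule built around the sulfur S3, which carries three groups: a phenyl ring, an ethyl group and the nitrogen N4, the last joined to S3 by a bond drawn double. S3 is drawn with a defined configuration. The ethyl group is bound to S3 through its methylene carbon C7. Its methyl carbon C1 stands at the end of the chain and bears H1 beside two further hydrogens. N4 carries one substituent apart from S3: a difluoroacetyl group, attached through its carbonyl carbon, whose other carbon neighbour bears two fluorines and one hydrogen. In the products, C1-C7 rises to a double bond, and these two carbons leave as the ethene `[CH2:1]=[CH2:7]`. The other product, `O=C([NH:4][S:3]c1ccccc1)C(F)F`, has a new bond from N4 to H1, and its sulfur S3 now bears the phenyl ring and a nitrogen joined by a bond drawn single. Counted from the reactant at its lowest located minimum: electronic energies, gas phase, geometries from B3LYP-D3(BJ)/def2-SVP throughout. The barrier of this step: 32.9 kcal/mol at M06-2X/def2-TZVP; 34.0 kcal/mol at ωB97M-V/def2-TZVP; the move, +1.1 kcal/mol. In its class the 95 steps computed alike have a median move of +1.2 kcal/mol; eight of ten are found in the span from +0.8 kcal/mol to +1.6 kcal/mol: this step lies inside that span. The barrier at ωB97M-V/def2-TZVP of a next step computed alike is estimated by its barrier at M06-2X/def2-TZVP with the class's median added, give or take 0.4 kcal/mol: in the class itself that held for eight of ten or more of the steps. With no median added, this step's two barriers, 32.9 kcal/mol and 34.0 kcal/mol, are 1.1 kcal/mol apart; adding the median gives 34.1 kcal/mol and leaves 0.1 kcal/mol: within the allowance. This step belongs to the 95 steps counted.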